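Question: starting from `[CH2:4]=[CH:3][O:5][CH2:6]/[CH:1]=[CH:8]\c1cccc(F)c1`, the rearrangement can pass through a boat or a chair transition state, so what do the two paths share, and what separates them?

The ring in which the bonds change has six atoms: C8, C1, C6, O5, C3 and C4. In the reactant, `Fc1cccc(/[CH:8]=[CH:1]\[CH2:6][O:5][CH:3]=[CH2:4])c1`, they lie along an open chain. C8 carries a fluorophenyl group and has a double bond to C1; C1 is joined to C6, C6 to O5 and O5 to C3; C3 has a double bond to C4. C4 and C8 are the two ends of the chain, and joining them closes the ring. C4-C8 forms, and O5-C6 breaks in the same step. C3-O5 rises to a double bond and C6-C1 rises to a double bond, while C4-C3 drops to a single bond and C1-C8 drops to a single bond.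

In the drawn product, C8 is bonded to C4, C1 and the fluorophenyl group. C4 is bonded to C3, which carries O5 as an aldehyde group, and C1 and C6 form a terminal double bond.

Both paths make and break these same bonds, and the fork lies in the name of the transition state. The boat path is `Fc1cccc(/[CH:8]=[CH:1]\[CH2:6][O:5][CH:3]=[CH2:4])c1>>Fc1cccc([C@@H:8]([CH2:4][CH:3]=[O:5])[CH:1]=[CH2:6])c1`, and the chair path is `Fc1cccc(/[CH:8]=[CH:1]\[CH2:6][O:5][CH:3]=[CH2:4])c1>>Fc1cccc([C@H:8]([CH2:4][CH:3]=[O:5])[CH:1]=[CH2:6])c1`. The two drawn products carry opposite configurations at C8.

Three questions stand open. How high is each transition state above the shared reactant? Where does each one lie on its path? What separates the two structures?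

The energies come first. Barriers are counted from the reactant at its lowest located minimum; unless something else is named they are given in electronic energy, in the gas phase, at ωB97M-V/def2-TZVP//B3LYP-D3(BJ)/def2-SVP. Setting the two paths side by side, the calculation finds that from the chair path to the boat path the barrier in electronic energy above the reactant at its lowest located minimum at ωB97M-V/def2-TZVP//B3LYP-D3(BJ)/def2-SVP in the gas phase goes up by 4.7 kcal/mol, from 36.0 kcal/mol to 40.7 kcal/mol. For the fork as posed, the chair path is favoured over the boat path, of the paths computed.

The remaining questions turn on bond orders and charges. The bond orders are of Wiberg's kind, in the IAO basis and the charges are IAO charges, at B3LYP-D3(BJ)/def2-SVP. Where on its path does each transition state lie? The transition state is central in both paths.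

Within each path, the bond that forms and the bond that breaks can be set against each other. Which of C4-C8 and O5-C6 has come further at the boat transition state? O5-C6 is further along than C4-C8 at the boat transition state. And at the chair transition state? At the chair transition state, O5-C6 is further along than C4-C8.

Placing the two saddle points next to each other, the two paths are about the same in the share of its change in bond order that C4-C8 has made, the share of its change in bond order that O5-C6 has made, the charge on O5, the charge on C6 and the charge on C8, all at the transition state. C4 is the chain end that receives the new bond to C8. What charge does this atom carry on each path? The optimised structures have a charge of -0.34 e on C4 at the boat transition state, beside a charge of -0.32 e on C4 at the chair transition state.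

Each path ends in its own drawn product. How do the two compare in energy? The reaction energy in electronic energy between the separate, relaxed molecules of the two sides at ωB97M-V/def2-TZVP//B3LYP-D3(BJ)/def2-SVP in the gas phase on the chair path, -15.8 kcal/mol, and that on the boat path, -15.8 kcal/mol, are about the same.

What does the method behind the optimised structures give for the two barriers? In that calculation, the barrier in electronic energy above the reactant at its lowest located minimum at B3LYP-D3(BJ)/def2-SVP in the gas phase on the chair path, 30.5 kcal/mol, is lower than that on the boat path, 33.9 kcal/mol.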